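Question: what happens along the step `Fc1ccc[c:3](=[O:6])[nH:8]1.[OH2:5]>>Fc1ccc[c:3]([OH:6])[n:8]1.[OH2:5]`, and how high is its barrier?

Start with the frontier orbitals of the two molecules, where partner A is `[O:6]=[c:3]1cccc(F)[nH:8]1`, which bears C3, H8, O6 and N8, and partner B is `[OH2:5]`, which bears O5 and H5. Partner A has the HOMO of partner A at -6.5 eV at B3LYP-D3(BJ)/ma-def2-SVP (with p functions on hydrogen) and the LUMO of partner A at -1.6 eV at B3LYP-D3(BJ)/ma-def2-SVP (with p functions on hydrogen). Partner B has the HOMO of partner B at -8.8 eV at B3LYP-D3(BJ)/ma-def2-SVP (with p functions on hydrogen) and the LUMO of partner B at 1.2 eV at B3LYP-D3(BJ)/ma-def2-SVP (with p functions on hydrogen). Which pairing of a filled with an empty orbital is the closer one? The gap from the HOMO of partner A to the LUMO of partner B at B3LYP-D3(BJ)/ma-def2-SVP (with p functions on hydrogen), 7.7 eV, is larger than the gap from the HOMO of partner B to the LUMO of partner A at B3LYP-D3(BJ)/ma-def2-SVP (with p functions on hydrogen), 7.3 eV.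

The step drawn here, read from left to right, is a tautomerisation by a 1,3-proton shift over one relay molecule.

Now the structures. Partner A is a six-membered ring with one nitrogen. H8 is bonded to the ring nitrogen N8, and O6 is doubly bonded to C3, a ring carbon next to N8. The fluorine is on the other ring carbon next to N8. Partner B brings O5 with its hydrogen H5. Two bonds form, H8-O5 and O6-H5, and two break, H8-N8 and O5-H5, while C3-O6 drops to a single bond. H8 thus moves from N8 to O5, and H5 moves from O5 to O6. Do these changes take place in one stage or in several? How long are the four bonds at the saddle point, and how far has each come?

The path has a single stage. The saddle point, with a single imaginary frequency of 1308i cm-1, has 1.17 Å for H8-O5 and 1.36 Å for O6-H5 and 1.36 Å for H8-N8 and 1.11 Å for O5-H5 at the transition state. By bond order is meant the Wiberg bond order in the IAO basis, by charge the IAO charge, at B3LYP-D3(BJ)/ma-def2-SVP (with p functions on hydrogen). Around H8, how far have the two bonds come? H8-O5 has covered 56% of the way to its product bond order at the transition state, and H8-N8 has covered 56% of the way to its product bond order. And around H5? O6-H5 has covered 36% of the way to its product bond order, and O5-H5 has covered 35% of the way to its product bond order. Along the path O6-H5 and O5-H5 change together. The four forming and breaking bonds have made 46% of their change in bond order on average at the transition state, and this is a central transition state.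

What charge does O5 carry, the atom that trades one hydrogen for another? The structures along the path have O5 with a charge of -0.76 e at the reactant end of the path and O5 with a charge of -0.63 e at the transition state.

Which partner has to change shape more, and what does the interaction between them return? The setting, unless another is named: electronic energy with zero-point energy, ωB97M-V/def2-TZVP//B3LYP-D3(BJ)/ma-def2-SVP (with p functions on hydrogen), a conductor-like polarizable continuum model of water, with a barrier measured from the separated molecules; the geometries were optimised in that medium too. In the calculation, the electronic distortion energy of partner A at B3LYP-D3(BJ)/ma-def2-SVP (with p functions on hydrogen) in a conductor-like polarizable continuum model of water, 35.2 kcal/mol, is larger than that of partner B, 10.0 kcal/mol. The 35.2 kcal/mol of electronic energy to distort partner A, the 10.0 kcal/mol of electronic energy to distort partner B and the electronic interaction energy of -39.1 kcal/mol between them add up to the barrier of 6.1 kcal/mol in electronic energy above the separated molecules at B3LYP-D3(BJ)/ma-def2-SVP (with p functions on hydrogen) in a conductor-like polarizable continuum model of water.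

How high is the barrier? The calculation gives a barrier that comes to 5.7 kcal/mol above the separated molecules, in electronic energy with zero-point energy at ωB97M-V/def2-TZVP//B3LYP-D3(BJ)/ma-def2-SVP (with p functions on hydrogen) in a conductor-like polarizable continuum model of water. Where does the step end? It ends with a -2.9 kcal/mol reaction energy between the separate, relaxed molecules of the two sides, in electronic energy with zero-point energy at ωB97M-V/def2-TZVP//B3LYP-D3(BJ)/ma-def2-SVP (with p functions on hydrogen) in a conductor-like polarizable continuum model of water.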